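In `CC(=O)[CH:2]=[N+:3]=[N-:1].FC(F)(F)[C:8]#[CH:9]>>CC(=O)[C@@H:2]1[N:3]=[N:1][CH:9]=[C:8]1C(F)(F)F` no bond has to be broken outright, and the bonds that have to be made are C2-C8 and N1-C9. As drawn, from left to right, this step is a 1,3-dipolar cycloaddition of a diazo compound to an alkyne.

The diazo compound is `CC(=O)[CH:2]=[N+:3]=[N-:1]`. Its C2 bears one hydrogen and an acetyl group and is joined to N3 by a double bond. N3 carries the formal positive charge, and N1, at the end of the chain, carries the formal negative charge. N3-N1 is drawn as a double bond on both sides of the arrow. The alkyne is `FC(F)(F)[C:8]#[CH:9]`, with C8-C9 drawn as a triple bond. C8 bears the trifluoromethyl group, and C9 bears one hydrogen.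

C2-C8 forms between the acetyl-bearing carbon of the diazo compound and the trifluoromethyl-bearing carbon of the alkyne, and these two substituted carbons become neighbours. N1-C9 forms between the terminal nitrogen and the alkyne carbon that bears hydrogen. C2-N3 drops to a single bond, and C8-C9 drops to a double bond. The acetyl group and the trifluoromethyl group stand outside the list of bonds that change. At the saddle point the reacting atoms form a ring of five atoms, and the acetyl carbonyl group is s-cis to the reacting C2-N3 double bond.

The product, `CC(=O)[C@@H:2]1[N:3]=[N:1][CH:9]=[C:8]1C(F)(F)F`, holds a new five-membered ring made of C2, N3, N1, C9 and C8, and it carries no formal charges. C2 now has four single bonds and is drawn as a stereocentre.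

Both barriers are electronic energies in the gas phase, counted from the separated molecules, on geometries from B3LYP-D3(BJ)/def2-SVP. This step's barrier is 18.2 kcal/mol at B3LYP/def2-SVP and 11.2 kcal/mol at B3LYP-D3(BJ)/def2-SVP: it moves by -7.0 kcal/mol. For that change the class's median is -7.9 kcal/mol over 226 steps computed alike; eight of ten lie between -9.7 kcal/mol and -6.2 kcal/mol; this step lies inside that span. Add the class's median to a barrier at B3LYP/def2-SVP: in eight of ten or more of these steps the sum lay within 1.8 kcal/mol of the barrier at B3LYP-D3(BJ)/def2-SVP; on a next step of the class allow for as much. This step's own sum, 10.3 kcal/mol, misses its barrier at B3LYP-D3(BJ)/def2-SVP by 0.9 kcal/mol: within the allowance.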